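`C[C:1]1(C)[O:2][CH:9]=[C:7]1c1ccoc1`

A: Both reactions start from a four-membered ring of three carbons and one oxygen. In both, C1 carries two methyl groups, O2 sits between C1 and C9, and C9 and C7 share the ring's double bond.

B: Show me the step.

A: The 3-furyl member runs `C[C:1]1(C)[O:2][CH:9]=[C:7]1c1ccoc1>>C[C:1](C)=[C:7](c1ccoc1)[CH:9]=[O:2]`, the trifluoroacetyl member `C[C:1]1(C)[O:2][CH:9]=[C:7]1C(=O)C(F)(F)F>>C[C:1](C)=[C:7](C(=O)C(F)(F)F)[CH:9]=[O:2]`. The ring opens. O2-C1 breaks. C7-C1 rises to a double bond, C9-C7 drops to a single bond, and O2-C9 rises to a double bond. C9 ends up as an aldehyde carbon.

B: And what separates the two reactions?

A: One group, the one on C7: a 3-furyl ring in one member, a trifluoroacetyl group in the other.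

B: Does that group sit on the bond that breaks?

A: It sits on neither end of O2-C1. C7 is bonded to C1, so the group stands one atom away from the breaking bond, on a ring carbon whose two ring bonds both change.

B: Then the open questions. How high is the barrier in each member, how long is O2-C1 at each transition state, and where does each step end?

A: For the energies, energies are given in electronic energy at ωB97M-V/def2-TZVP//B3LYP-D3(BJ)/def2-SVP in the gas phase, unless something else is named, and a barrier is counted from the reactant at its lowest located minimum. Going from the trifluoroacetyl member to the 3-furyl member raises the barrier in electronic energy above the reactant at its lowest located minimum at ωB97M-V/def2-TZVP//B3LYP-D3(BJ)/def2-SVP in the gas phase by 6.2 kcal/mol, from 22.4 kcal/mol to 28.6 kcal/mol.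

B: And at the level of the geometries alone?

A: There, the barrier in electronic energy above the reactant at its lowest located minimum at B3LYP-D3(BJ)/def2-SVP in the gas phase for the trifluoroacetyl member, 18.9 kcal/mol, is lower than that for the 3-furyl member, 25.1 kcal/mol.

B: Now each transition state. Take O2-C1, the bond that breaks. How long is it in each member?

A: In the optimised structures, O2-C1 at the transition state of the 3-furyl member, 2.07 Å, is shorter than that bond at the transition state of the trifluoroacetyl member, 2.14 Å.

B: How far along the path does each transition state stand?

A: On how bonds are counted here, the bond orders are of Wiberg's kind, in the IAO basis, at B3LYP-D3(BJ)/def2-SVP. The transition state of the trifluoroacetyl member is late, while the transition state of the 3-furyl member is central.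

B: Where does each step end, measured from its reactant?

A: Both end at the ring-opened product, and the reaction energy in electronic energy between the reactant and the product, each at its lowest located minimum at ωB97M-V/def2-TZVP//B3LYP-D3(BJ)/def2-SVP in the gas phase for the 3-furyl member, -17.1 kcal/mol, is lower than that for the trifluoroacetyl member, -10.4 kcal/mol.

B: And the O2-C1 distance at the transition state: does it go along with the barrier?

A: In this pair the lower barrier in electronic energy above the reactant at its lowest located minimum at ωB97M-V/def2-TZVP//B3LYP-D3(BJ)/def2-SVP in the gas phase goes with the longer O2-C1 distance at the transition state.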